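How far does the barrier of this step, `C[N-:7][N+:4]#[C:6]c1ccccc1.CCO[C:2]#[CH:1]>>CCO[c:2]1[c:6](-c2ccccc2)[n:4][n:7](C)[cH:1]1`, shift between two kinds of calculation on the same geometries, and what should I allow for on a next step of its class?

Two bonds have to be made here, C6-C2 and N7-C1, and the drawing marks none that has to break. As drawn, from left to right, this step is a 1,3-dipolar cycloaddition of a nitrile imine to an alkyne. Take the two molecules in turn. The first, `C[N-:7][N+:4]#[C:6]c1ccccc1`, has three atoms in a row at its reacting end: N7, N4 and C6. N7 carries a methyl group and the formal negative charge. N4 stands between the other two with the formal positive charge, and a triple bond joins it to C6, which carries a phenyl ring. The second molecule, `[CH:1]#[C:2]OCC`, is an alkyne with its triple bond between C2 and C1. C2 carries an ethoxy group through the oxygen atom, and C1 carries a hydrogen. The product, `CCO[c:2]1[cH:1][n:7](C)[n:4][c:6]1-c1ccccc1`, has a new five-membered ring, a pyrazole, built from C2, C6, N4, N7 and C1. In that ring the ethoxy carbon C2 stands next to the phenyl carbon C6, and the methyl nitrogen N7 stands next to C1, the ring carbon with the hydrogen. C6-N4 and C2-C1 are triple bonds in the drawn reactants and ring bonds in the drawn product, and the two formal charges are gone.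

Counted from the complex of the two partners: electronic energies, gas phase, geometries from B3LYP-D3(BJ)/def2-SVP throughout. This step's barrier reads 10.4 kcal/mol at B3LYP-D3(BJ)/def2-SVP and 11.3 kcal/mol at ωB97M-V/def2-TZVP, a move by +0.9 kcal/mol. Over 121 steps of the class, computed alike, that change has a median of +1.7 kcal/mol; its middle eight tenths run from +0.7 kcal/mol to +2.5 kcal/mol: this step lies inside that span. The barrier at ωB97M-V/def2-TZVP of a next step computed alike is estimated by its barrier at B3LYP-D3(BJ)/def2-SVP with the class's median added, give or take 1.0 kcal/mol: it held in eight of ten or more of these steps. This step's own barriers, 10.4 kcal/mol at B3LYP-D3(BJ)/def2-SVP and 11.3 kcal/mol at ωB97M-V/def2-TZVP, differ by 0.9 kcal/mol; the sum with the median is 12.1 kcal/mol, 0.8 kcal/mol the distance left: within the allowance. This step is one of the 121 steps counted.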